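`C1CCC(/[CH:5]=[CH:7]\[O:1][CH2:3][CH:6]=[CH2:2])C1`

Let me start with the ring of atoms in which the bonds change. I walk it: O1, C3, C6, C2, C5, C7, and back to O1. Six reacting atoms. At the saddle point they form a ring of six atoms, and its shape is a boat.

The reactant is `C1CCC(/[CH:5]=[CH:7]\[O:1][CH2:3][CH:6]=[CH2:2])C1`. O1 links the allyl part and the enol ether part. C3 is the methylene group on O1. C6 and C2 are the allyl double bond, with C2 at the open end. C7 carries O1 and is doubly bonded to C5. C5 carries the cyclopentyl ring.

Now the changes. C5-C2 forms. O1-C3 breaks. C7-O1 rises to a double bond, and that gives the aldehyde. C3-C6 rises to a double bond. C5-C7 drops to a single bond. C6-C2 drops to a single bond. I write the product: `C1CCC([C@H:5]([CH2:2][CH:6]=[CH2:3])[CH:7]=[O:1])C1`. C5 is now a stereocentre with the allyl group, the aldehyde group and the cyclopentyl ring on it. Good, that is settled.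

The saddle point and the minima on both sides were optimised at B3LYP-D3(BJ)/def2-SVP. All other levels are single points on those structures.

My questions. How high is the barrier at the level of the geometries? What does each other level give for it? Which way does each shift go, and by how much?

The convention comes before any energy: what follows is electronic energy at B3LYP-D3(BJ)/def2-SVP in the gas phase wherever nothing else is named, with each barrier counted from the reactant at its lowest located minimum.

I take the barriers one level at a time. At the geometries' own level the calculation finds a barrier in electronic energy above the reactant at its lowest located minimum at B3LYP-D3(BJ)/def2-SVP in the gas phase that comes to 30.2 kcal/mol. Next I note a barrier in electronic energy above the reactant at its lowest located minimum at B3LYP-D3(BJ)/def2-TZVP//B3LYP-D3(BJ)/def2-SVP in the gas phase that comes to 28.7 kcal/mol. Then comes a barrier in electronic energy above the reactant at its lowest located minimum at M06-2X/6-31G(d)//B3LYP-D3(BJ)/def2-SVP in the gas phase that comes to 37.2 kcal/mol. After that I have a barrier in electronic energy above the reactant at its lowest located minimum at M06-2X/def2-TZVP//B3LYP-D3(BJ)/def2-SVP in the gas phase that comes to 37.6 kcal/mol. The list closes with a barrier in electronic energy above the reactant at its lowest located minimum at ωB97M-V/def2-TZVP//B3LYP-D3(BJ)/def2-SVP in the gas phase that comes to 36.7 kcal/mol.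

Now the reaction energies, same order. The starting entry is a reaction energy of -17.8 kcal/mol in electronic energy between the separate, relaxed molecules of the two sides at B3LYP-D3(BJ)/def2-SVP in the gas phase. Next stands a reaction energy of -16.9 kcal/mol in electronic energy between the separate, relaxed molecules of the two sides at B3LYP-D3(BJ)/def2-TZVP//B3LYP-D3(BJ)/def2-SVP in the gas phase. Then I get a reaction energy of -18.7 kcal/mol in electronic energy between the separate, relaxed molecules of the two sides at M06-2X/6-31G(d)//B3LYP-D3(BJ)/def2-SVP in the gas phase. Then a reaction energy of -16.5 kcal/mol in electronic energy between the separate, relaxed molecules of the two sides at M06-2X/def2-TZVP//B3LYP-D3(BJ)/def2-SVP in the gas phase is computed. The remaining entry is a reaction energy of -18.7 kcal/mol in electronic energy between the separate, relaxed molecules of the two sides at ωB97M-V/def2-TZVP//B3LYP-D3(BJ)/def2-SVP in the gas phase.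

Now the shifts, same order again. Going from B3LYP-D3(BJ)/def2-SVP to B3LYP-D3(BJ)/def2-TZVP//B3LYP-D3(BJ)/def2-SVP, in electronic energy in the gas phase, lowers the barrier, counted from the reactant at its lowest located minimum, by 1.5 kcal/mol. Going from B3LYP-D3(BJ)/def2-SVP to M06-2X/6-31G(d)//B3LYP-D3(BJ)/def2-SVP, in electronic energy in the gas phase, raises the barrier, counted from the reactant at its lowest located minimum, by 7.0 kcal/mol. Going from B3LYP-D3(BJ)/def2-SVP to M06-2X/def2-TZVP//B3LYP-D3(BJ)/def2-SVP, in electronic energy in the gas phase, raises the barrier, counted from the reactant at its lowest located minimum, by 7.4 kcal/mol. Going from B3LYP-D3(BJ)/def2-SVP to ωB97M-V/def2-TZVP//B3LYP-D3(BJ)/def2-SVP, in electronic energy in the gas phase, raises the barrier, counted from the reactant at its lowest located minimum, by 6.5 kcal/mol.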